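The first reaction starts from `C[N:4]=[O:1]` and `C/C=C(/C)[NH2:8]`; the second reaction starts from `[NH:7]=[CH2:2]` and `C[C:9](=O)[O:12]O`.

In the first reaction, one starting structure is a nitroso compound. A methyl group stands on N4, and a double bond joins N4 to O1. O1 has no other neighbour and carries no hydrogen.

The other starting structure of the first reaction is an amine on an alkene. A carbon-carbon double bond lies in the middle of a chain of four carbons. One alkene carbon bears a methyl group and a hydrogen. The other alkene carbon bears a methyl group and the amino group, whose nitrogen is N8. H8 is one of the hydrogens on N8. Apart from the amino group, the hydrogens of this molecule stand on carbon.

In the second reaction, one starting structure is an imine. C2 is a methylene end, and a double bond joins C2 to N7, which carries a hydrogen of its own. The other starting structure is a peroxy acid. C9 is a carbonyl carbon that bears a methyl group and is joined to O12 by a single bond. O12 is joined to a further oxygen, and that end oxygen carries the acid's hydrogen. The hydrogens of the second reaction sit on C2, on N7, in the methyl group and on that end oxygen.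

The first reaction ends as `C/C=C(/C)[NH:8][N:4](C)[OH:1]`. N4-N8 forms, a new bond between the two nitrogens. O1-H8 forms and N8-H8 breaks in the same step: H8 goes from N8 to O1. N4-O1 drops to a single bond. N4 now has three neighbours, namely its methyl group, N8 and O1. O1 has become a hydroxyl oxygen. N8 still carries one hydrogen and still stands on the alkene carbon, and the carbon-carbon double bond stays where it was drawn. What is there at the end that was absent at the start is a nitrogen-nitrogen link and a hydroxyl group on nitrogen. At the transition state the reacting atoms N4, O1, H8 and N8 form a ring of four atoms.

The second reaction ends as `C[C:9](=O)[NH:7][CH2:2][O:12]O`. N7-C9 forms, a new bond from the imine nitrogen to the carbonyl carbon. C2-O12 forms and C9-O12 breaks in the same step: O12 goes from C9 to C2. C2-N7 drops to a single bond. N7 now stands in an amide group, joined to C9 and to C2, and it keeps its hydrogen. C2 is a methylene carbon between N7 and O12. O12 keeps its bond to the end oxygen, which keeps its hydrogen, and the product carries a hydroperoxy group on C2. At the transition state the reacting atoms N7, C2, O12 and C9 form a ring of four atoms.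

The two drawings share a form. In each reaction a double bond with nitrogen at one end drops to a single bond. In each, a single bond of the other starting structure breaks, and its two ends go to the two ends of that double bond. The atoms differ. The double bond joins nitrogen to oxygen in the first reaction and nitrogen to carbon in the second reaction. The broken bond joins nitrogen to hydrogen in the first reaction and carbon to oxygen in the second reaction. The first reaction has three methyl groups and an alkene that comes through unchanged; the second reaction has one methyl group, a carbonyl group and an oxygen-oxygen bond that come through unchanged.

Across the two drawings, in the first reaction a hydrogen is among the atoms whose bonds form or break, in the second reaction none is; both start from two molecules and end as one; the two are paired because their electronic barriers lie within 5.0 kcal/mol, their heavy atoms within three, they share no molecule and are not of one class.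

The level is ωB97M-V/def2-TZVP on geometries from B3LYP-D3(BJ)/def2-SVP in the gas phase throughout; each barrier is counted from the separated molecules. A frequency calculation at B3LYP-D3(BJ)/def2-SVP gives the zero-point and thermal terms; the temperature is 298.15 K.

From electronic energy to free energy, the first reaction's barrier in kcal/mol reads 38.9 (electronic energy), 39.2 (zero-point energy added), 38.2 (enthalpy), 51.2 (free energy, harmonic, 1 atm), 49.7 (free energy, low modes after Grimme, 1 M).

For the second reaction, in kcal/mol: 39.4 in electronic energy, 41.2 with zero-point energy, 40.1 as an enthalpy, 53.4 as a free energy (harmonic, 1 atm), 51.3 as a free energy (low modes after Grimme, 1 M).

At 298.15 K a move of the standard state from 1 atm to 1 M takes 1.9 kcal/mol (RT ln 24.46) off both free-energy barriers: two molecules become one saddle point in each reaction. What is left of the last step once the standard state is set aside, +0.4 in the first reaction and -0.2 kcal/mol in the second, is the low modes' treatment after Grimme.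

The two barriers, within 1.0 kcal/mol of each other in electronic energy, lie 1.6 kcal/mol apart in free energy (low modes after Grimme, 1 M), the second reaction's the higher.

Zero-point energy gives -1.5, the step to enthalpy +0.1, the step to free energy -0.3 and the last step +0.6 kcal/mol to the first reaction's barrier less the second's: in sum -1.1 kcal/mol, from -0.5 kcal/mol in electronic energy to -1.6 kcal/mol in free energy (low modes after Grimme, 1 M); a plus raises the first reaction's barrier against the second's.

The largest of the four parts is that of zero-point energy; among pairs of this kind (a hydrogen at the changing bonds in one reaction alone; both from two molecules to one) chosen as this one is, computed alike, in which one step leads at all, it is that step in 57 of every 100; the parts of zero-point energy and of the last step have opposite signs.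

With zero-point energy the first reaction's barrier changes by +0.3 and the second reaction's by +1.8 kcal/mol: the lower step is the first reaction's.

N8-H8 breaks at the amino group of the amine, where N8 stands on an alkene carbon.

Before anything changes the first reaction has twelve bonds to hydrogen as drawn, the second seven.

Above 2,500 cm-1 the first reaction has twelve modes in the two separate molecules and eleven at the saddle point, the second seven and seven; in both the first count equals the number of bonds to hydrogen atoms; the first reaction has one such mode fewer at its saddle point and one bond to hydrogen that breaks, N8-H8; the second reaction has none fewer and none that breaks.

The first reaction's zero-point step has -5.2 from the modes above 2,500 cm-1 and +5.5 kcal/mol from all other modes together, the second's +0.7 and +1.1 kcal/mol: the part of the modes above 2,500 cm-1 is the lower in the first reaction.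

In the first reaction all other modes together give back about what the modes above 2,500 cm-1 take.

As in 67 of 100 pairs of this kind, the reaction with a hydrogen among the atoms whose bonds form or break has the lower zero-point step; this share is counted over all pairs of the kind, and asks only which zero-point step is the lower.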